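`CCC[C:6]1=[CH:7][C:3](=[O:4])[C:10](=[O:1])[O:5]1`

Look at O5-C10 and C10-C3 in `CCC[C:6]1=[CH:7][C:3](=[O:4])[C:10](=[O:1])[O:5]1>>CCC[C:6]([CH:7]=[C:3]=[O:4])=[O:5].[C-:10]#[O+:1]`: these are the two bonds that break, and no new bond forms between atoms that start apart. Read the left side the way you read any drawing before a reaction. There is a five-membered ring made of C6, C7, C3, C10 and O5. C3 and C10 are neighbouring carbonyl carbons in that ring, carrying O4 and O1. O5 is the ring oxygen, bonded to C6 on one side and to C10 on the other, so C10 is the carbonyl carbon of a cyclic ester. C7-C6 is the ring's double bond, the propyl chain is on C6, and C7 carries the one hydrogen on the ring.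

Now follow C10. It is bonded to C3, O5 and O1 and to nothing else, so breaking O5-C10 and C10-C3 leaves it holding O1 alone. That pair departs as carbon monoxide, `[C-:10]#[O+:1]`, and C10-O1 rises to a triple bond.

Then do the bookkeeping on what remains. O5 parts from C10 and stays on C6, so O5-C6 rises to a double bond, which makes C6 a ketone carbon with the propyl chain still attached. C7-C6 drops to a single bond. C3 parts from C10 and stays on C7 and O4, so C3-C7 rises to a double bond. C3-O4 is drawn double on both sides of the arrow. The organic product is the ketene `CCCC(=O)C=C=O`. One molecule goes in, two come out, and the ring is gone from the open chain that remains.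

The practical question is how high the barrier stands for this loss of carbon monoxide.

Energies are electronic, at B3LYP-D3(BJ)/def2-SVP; the barrier is counted from the minimum at the reactant end of the path; each number in a solvent rests on single points at the gas-phase geometries and is set against the gas phase; 0.5 kcal/mol or less counts as about the same. The calculation gives this step a barrier of 26.9 kcal/mol in the gas phase. For acetonitrile, the conductor-like model raises the barrier by 3.4 kcal/mol; SMD raises it by 4.7 kcal/mol. For toluene, the conductor-like model raises the barrier by 1.8 kcal/mol; SMD raises it by 2.9 kcal/mol. In the conductor-like model the barrier comes out 1.6 kcal/mol higher in acetonitrile than in toluene. By charge is meant the IAO charge. The labelled atoms are the ring atoms C6, C7, C3, C10 and O5 plus the carbonyl oxygens O4 and O1, and at them O5-C10 and C10-C3 break, O5-C6, C3-C7 and C10-O1 rise in bond order, and C7-C6 drops to a single bond. Signs aside, the labelled atoms bear about as much charge at the transition state as at the reactant end of the path. Take 100 steps computed alike whose labelled atoms bear about as much charge, signs aside, at the transition state: acetonitrile in the conductor-like model lowers the barrier in 48 of them, leaves it about the same in 35 and raises it in 17; this step is among the 17 with the higher barrier; in SMD acetonitrile raises this step's barrier.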